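Let us put the step on the board: `O=c1o[cH:3][cH:1][cH:9][cH:8]1.N#Cc1ccc([CH:2]=[CH2:5])cc1>>N#Cc1ccc([C@@H:2]2[C@H:8]3C(=O)O[C@H:3]([CH:1]=[CH:9]3)[CH2:5]2)cc1`. We begin with what sits on the reacting atoms. In the ring of `O=c1[cH:8][cH:9][cH:1][cH:3]o1`, C8 stands next to the carbonyl carbon, and C3 is bonded to the ring oxygen. C1 and C9 lie between these two atoms, and each carries a hydrogen. In `[CH2:5]=[CH:2]c1ccc(C#N)cc1`, C2 bears the benzene ring with the cyano group, and C5 is a methylene end.

Now we read across the arrow. Two bonds form: C8-C2 and C3-C5. C9-C1 rises to a double bond. C8-C9 drops to a single bond, C1-C3 drops to a single bond, and C2-C5 drops to a single bond. In the product, C8 and C3 are joined by three bridges of two atoms each: the carbonyl carbon with the ring oxygen, C9 with C1, and C2 with C5.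

The step drawn here, read from left to right, is a Diels-Alder reaction of a 2-pyrone with an alkene.

The saddle point of this step and the minima on both sides were optimised at B3LYP-D3(BJ)/def2-SVP in the gas phase. So we have two questions on the board. How high is the barrier to these two new bonds? And how far does that number differ from level to level on these same geometries?

Energies are given in electronic energy at B3LYP-D3(BJ)/def2-SVP in the gas phase, unless something else is named, and a barrier is counted from the separated molecules. For our step the calculation gives a barrier in electronic energy above the separated molecules at B3LYP-D3(BJ)/def2-SVP in the gas phase that comes to 13.6 kcal/mol. Beside it we write a reaction energy in electronic energy between the separate, relaxed molecules of the two sides at B3LYP-D3(BJ)/def2-SVP in the gas phase that comes to -22.9 kcal/mol.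

We keep the geometries and turn to single points. What does B3LYP/6-31G(d) make of this saddle point? Here we find a barrier in electronic energy above the separated molecules at B3LYP/6-31G(d)//B3LYP-D3(BJ)/def2-SVP in the gas phase that comes to 24.1 kcal/mol. The two sides of the arrow are then separated by a reaction energy in electronic energy between the separate, relaxed molecules of the two sides at B3LYP/6-31G(d)//B3LYP-D3(BJ)/def2-SVP in the gas phase that comes to -13.6 kcal/mol. In electronic energy in the gas phase, the change from B3LYP-D3(BJ)/def2-SVP to B3LYP/6-31G(d)//B3LYP-D3(BJ)/def2-SVP raises the barrier, counted from the separated molecules, by 10.5 kcal/mol.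

One more set of single points goes on the board. How high is the saddle point now? These single points yield a barrier in electronic energy above the separated molecules at ωB97M-V/def2-TZVP//B3LYP-D3(BJ)/def2-SVP in the gas phase that comes to 18.3 kcal/mol. For the two sides of the arrow we write down a reaction energy in electronic energy between the separate, relaxed molecules of the two sides at ωB97M-V/def2-TZVP//B3LYP-D3(BJ)/def2-SVP in the gas phase that comes to -28.6 kcal/mol. In electronic energy in the gas phase, the change from B3LYP-D3(BJ)/def2-SVP to ωB97M-V/def2-TZVP//B3LYP-D3(BJ)/def2-SVP raises the barrier, counted from the separated molecules, by 4.7 kcal/mol.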